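`C=[N:3][C@@:1](C)(O)[CH2:6][OH:4]`

Two bonds to make, C6-N3 and C1-O4, and two to break, C6-O4 and C1-N3: that is the job in `C=[N:3][C@@:1](C)(O)[CH2:6][OH:4]>>C=[N:3][CH2:6][C:1](C)(O)[OH:4]`. I read the left side. C1 carries a methyl group, a hydroxyl group, N3 and C6. N3 stands doubly bonded to an unlabelled methylene carbon. C6 is a methylene carbon too, and it holds O4, a hydroxyl oxygen. As drawn, C1 is a stereocentre. Now the right side. N3 is bonded to C6, and its double bond is still there. O4 is bonded to C1. C1 keeps its methyl group and its other hydroxyl group, so it now bears two hydroxyl groups and stops being a stereocentre. C1 and C6 stay joined on both sides. So N3 and O4 swap carbons, and that is the whole change. On the left, C6 and N3 are both bonded to C1, and C1 and O4 are both bonded to C6. I count the reacting atoms: C1, N3, C6, O4. At the transition state they form a ring of four atoms. I take that as settled.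

I fix my terms. Barriers are counted from the minimum at the reactant end of the path; unless something else is named they are given in electronic energy, in the gas phase, at B3LYP-D3(BJ)/def2-SVP. Bond orders are Wiberg bond orders in the IAO basis and charges are IAO charges.

I look at C1-N3 and C6-O4, the two bonds that must break. At 3% of the stretch of the path in which the bonds change the electronic energy at B3LYP-D3(BJ)/def2-SVP in the gas phase is 27.0 kcal/mol above the minimum at the reactant end of the path, with C6-N3 at 2.44 Å (bond order 0.01), C1-O4 at 2.43 Å (0.04), C6-O4 at 1.40 Å (0.98), C1-N3 at 1.81 Å (0.80).

Where does the transition state lie? The transition state comes at 55% of the stretch of the path in which the bonds change. The climb to that saddle point comes out as a 91.5 kcal/mol barrier in electronic energy above the minimum at the reactant end of the path at B3LYP-D3(BJ)/def2-SVP in the gas phase. Beside it stands a 95.5 kcal/mol barrier in electronic energy above the minimum at the reactant end of the path at ωB97M-V/def2-TZVP//B3LYP-D3(BJ)/def2-SVP in the gas phase.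

How far have the bond changes come there? Judged by how far the bond changes have come at the transition state, 49% on average (under 40% early, over 60% late), the transition state is central; the per cent of the stretch says where it lies on the way, which is another measure. Of the two bonds that break, C1-N3 and C6-O4, which has come further there? At the transition state, C1-N3 is further along than C6-O4.

Do the bonds change together, or one after the other? Along the path C1-N3 changes before C6-N3, and along the path C1-O4 lags behind C1-N3. Along the path the bonds change in one stage. N3 trades C1 for C6. C1-N3 reaches half of its change at 32% of the stretch of the path in which the bonds change, and C6-N3 reaches half of its change at 63% of that stretch.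

Now I turn to the new bonds, C6-N3 and C1-O4. At 74% of the stretch of the path in which the bonds change the electronic energy at B3LYP-D3(BJ)/def2-SVP in the gas phase is 67.4 kcal/mol above the minimum at the reactant end of the path, with C6-N3 at 1.82 Å (bond order 0.75), C1-O4 at 1.94 Å (0.58), C6-O4 at 2.08 Å (0.12), C1-N3 at 2.47 Å (0.02). The point at 74% of that stretch is not the path's end: its energy stands 71.0 kcal/mol above the minimum at the product end of the path. The calculation gives a reaction energy of -3.6 kcal/mol in electronic energy between the minima at the two ends of the path at B3LYP-D3(BJ)/def2-SVP in the gas phase.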